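`C[Si:2](C)(C)[C@@H:8]1[CH:5]=[CH:9][C:1](C(=O)C(F)(F)F)=[CH:6]1`

Note to self: read the drawing before anything else. The trimethylsilyl group sits on C8, the one saturated ring carbon. The ring has five carbons, in the order C8, C5, C9, C1, C6, and C8 is closed back onto C6. The trifluoroacetyl group sits on C1, and C6 stands between C1 and C8. The ring double bonds are drawn at C5-C9 and C1-C6. The step as drawn: `C[Si:2](C)(C)[C@@H:8]1[CH:5]=[CH:9][C:1](C(=O)C(F)(F)F)=[CH:6]1>>C[Si:2](C)(C)[C@H:5]1[CH:8]=[CH:6][C:1](C(=O)C(F)(F)F)=[CH:9]1`.

As drawn, from left to right, this step is a [1,5]-sigmatropic shift of a silyl group around a cyclopentadiene ring.

Reading the two sides against each other: Si2-C5 forms and Si2-C8 breaks. Inside the ring, C8-C6 and C9-C1 each rise to a double bond, and C5-C9 and C1-C6 each drop to a single bond. C5 becomes the saturated ring carbon, and the trifluoroacetyl group stays on C1.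

The forecaster reasoned that silicon could bridge two adjacent ring carbons in a three-centre arrangement. It thought the long and soft bond from silicon to carbon would make the shift easy. The forecaster argued that the trifluoroacetyl group would stabilise anionic character in the ring and pull the barrier down further. It reasoned that conjugation between the carbonyl and the diene would survive on both sides, so the step should be close to thermoneutral. Such a bridged shift should then have a central transition state. The forecaster concluded that Si2-C5 would form at the same rate as Si2-C8 would break, in a single stage.

Before any number: what follows is electronic energy at B3LYP-D3(BJ)/def2-SVP in the gas phase wherever nothing else is named, with each barrier counted from the minimum at the reactant end of the path. The bond orders are of Wiberg's kind, in the IAO basis.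

Watch the silicon between C5 and C8: 2% into the stretch of the path in which the bonds change, the electronic energy at B3LYP-D3(BJ)/def2-SVP in the gas phase stands at 4.0 kcal/mol above the minimum at the reactant end of the path; Si2-C5 is 2.65 Å long (bond order 0.06), Si2-C8 is 2.00 Å long (0.66).

How high does the path go? The calculation gives a 12.5 kcal/mol barrier in electronic energy above the minimum at the reactant end of the path at B3LYP-D3(BJ)/def2-SVP in the gas phase. Next to that stands an 11.6 kcal/mol barrier in electronic energy above the minimum at the reactant end of the path at ωB97M-V/def2-TZVP//B3LYP-D3(BJ)/def2-SVP in the gas phase. The blind forecast of 15.0 kcal/mol for the barrier in electronic energy above the minimum at the reactant end of the path at B3LYP-D3(BJ)/def2-SVP in the gas phase lies 2.5 kcal/mol over the calculated value.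

Where does the transition state lie? The transition state comes at 50% of the stretch of the path in which the bonds change. What do Si2-C5 and Si2-C8 look like there? 50% into the stretch of the path in which the bonds change, the electronic energy at B3LYP-D3(BJ)/def2-SVP in the gas phase stands at 12.5 kcal/mol above the minimum at the reactant end of the path; Si2-C5 is 2.24 Å long (bond order 0.35), Si2-C8 is 2.23 Å long (0.36). At the transition state, Si2-C8 and Si2-C5 are about equally far along. On its position, the blind forecast that the transition state would be central holds: judged by how far the bond changes have come, the transition state is central.

Do Si2-C8 and Si2-C5 change together or one after the other? The forecast that the two bonds would change together along the path holds: along the path Si2-C8 and Si2-C5 change together. Si2-C8 reaches half of its change at 49% of the stretch of the path in which the bonds change, and Si2-C5 reaches half of its change at 52% of that stretch.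

How many stages does the path have? The blind forecast that the path would run in one stage holds: along the path the bonds change in one stage.

The same two bonds, Si2-C5 and Si2-C8, once more: 98% into the stretch of the path in which the bonds change, the electronic energy at B3LYP-D3(BJ)/def2-SVP in the gas phase stands at 3.0 kcal/mol above the minimum at the reactant end of the path; Si2-C5 is 2.00 Å long (bond order 0.66), Si2-C8 is 2.63 Å long (0.06).

The point at 98% of that stretch is not the path's end: its energy stands 4.4 kcal/mol above the minimum at the product end of the path. The step comes out with a reaction energy of -1.4 kcal/mol in electronic energy between the minima at the two ends of the path at B3LYP-D3(BJ)/def2-SVP in the gas phase.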